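`CO[Si](OC)(OC)/[CH:6]=[CH:2]/[CH2:5][O:8][C:3]#[N:1]`

The ring to keep in mind has six atoms: N1, C3, O8, C5, C2, C6, and at the transition state it closes through the gap between N1 and C6. All the bonds that change lie on this ring.

The reactant is `CO[Si](/C=C/COC#N)(OC)OC`, with labels `CO[Si](OC)(OC)/[CH:6]=[CH:2]/[CH2:5][O:8][C:3]#[N:1]`. Reading from the silicon end: a silicon atom carrying three methoxy groups is bound to C6. C6 bears one hydrogen and is double-bonded to C2, which also bears one hydrogen. The silicon group and C5 are drawn trans across that double bond. C5 is a methylene carbon, joined to O8, and O8 carries the cyano group, C3 triple-bonded to N1. So the chain runs from the silicon group along three carbons and through oxygen to a terminal nitrogen.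

What happens: N1-C6 forms and O8-C5 breaks in the same step. The rest of the ring shifts its bonding to match. C2-C6 drops to a single bond and C5-C2 rises to a double bond. C3-O8 rises to a double bond, and N1-C3 goes from a triple bond to a double bond.

The product is `C=C[C@H](N=C=O)[Si](OC)(OC)OC`, with labels `CO[Si](OC)(OC)[C@H:6]([CH:2]=[CH2:5])[N:1]=[C:3]=[O:8]`. The three carbons are still joined in the same sequence, but nitrogen now sits at the far end from where it was tied in through oxygen: it is bound to C6. C6 keeps its hydrogen and the silicon group with all three methoxy groups, and it now has four different substituents: that hydrogen, the silicon group, N1, and a vinyl group made of C2 and C5. The product is drawn with one configuration at C6. C5 ends as a terminal methylene. N1, C3 and O8 form a linear-drawn chain with two double bonds, and O8 is now the terminal atom.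

This reaction's class has a card, which rests on 46 reactions of our own computing; each is, as drawn, a [3,3]-sigmatropic rearrangement of an allylic cyanate or thiocyanate to an isocyanate or isothiocyanate, and has a path that joins its two ends; all of them vary in the (E) group on the end carbon of the allyl part of the cyanate. At ωB97M-V/def2-TZVP//B3LYP-D3(BJ)/def2-SVP in the gas phase, all energies are electronic; a barrier counts from the minimum at the reactant end of the path. On the card the middle eight tenths of the barriers run from 13.1 kcal/mol to 19.0 kcal/mol, around a median of 18.0 kcal/mol. With each member left out in turn, the median of the others misses its barrier by 1.6 kcal/mol on the mean and comes within two kcal/mol for 76% of them. The card's estimate for this reaction, made without it, comes to 18.0 kcal/mol. The barrier from the calculation itself is 18.3 kcal/mol. Among the card's barriers this one lies inside the span that holds eight of ten. At 0.3 kcal/mol too low, the estimate's miss is smaller than the card's mean error of 1.6 kcal/mol. At the saddle point, N1-C6: between 2.42 Å and 2.59 Å in eight of ten of the card's reactions, 2.49 Å by the card's estimate, 2.50 Å in the calculation; O8-C5: between 2.03 Å and 2.10 Å in eight of ten of the card's reactions, 2.06 Å by the card's estimate, 2.03 Å in the calculation. As judged by how far its bonds have changed, the saddle point is early.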